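`CCC[C:5]#[N+:3][S-:8].C[C:4](C)=[N:9]C(F)(F)F`

One position varies in this series: the group on C5, which is propyl, 1,3-dioxolan-2-yl, (methoxycarbonyl)methyl or methoxymethyl. The propyl case is drawn as `CCC[C:5]#[N+:3][S-:8].C[C:4](C)=[N:9]C(F)(F)F>>CCC[C:5]1=[N:3][S:8][C:4](C)(C)[N:9]1C(F)(F)F`. One reactant, `CCC[C:5]#[N+:3][S-:8]`, has C5 triple-bonded to N3 and N3 bonded to S8, with a formal positive charge on N3 and a formal negative charge on S8. The other reactant, `C[C:4](C)=[N:9]C(F)(F)F`, is the same in all four reactions: C4 bears two methyl groups and is double-bonded to N9, and N9 bears a trifluoromethyl group. Two new bonds form, C5-N9 and S8-C4. N9-C4 drops to a single bond, and C5-N3, drawn triple in the reactant, is drawn double in the product. The product, `CCC[C:5]1=[N:3][S:8][C:4](C)(C)[N:9]1C(F)(F)F`, holds a five-membered ring with one sulfur atom and two nitrogen atoms. Around that ring, C5 bears the varied group and stands between N3 and N9, S8 stands between N3 and C4, C4 keeps its two methyl groups, and N9 keeps the trifluoromethyl group.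

The other three reactants are `[S-:8][N+:3]#[C:5]C1OCCO1`, `COC(=O)C[C:5]#[N+:3][S-:8]` and `COC[C:5]#[N+:3][S-:8]`. In every case the varied group stands directly on a reacting atom, C5, and the atoms that react are the same throughout. Three of the groups reach C5 through a methylene carbon: propyl, (methoxycarbonyl)methyl and methoxymethyl. The propyl group holds carbon and hydrogen alone. In methoxymethyl an oxygen atom stands on the methylene carbon, and in (methoxycarbonyl)methyl the carbonyl carbon of an ester group stands there. The 1,3-dioxolan-2-yl group is the one of the four that reaches C5 through a ring carbon. That carbon bears two oxygen atoms and belongs to a five-membered ring of its own.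

How high is the barrier for each group, how far have the two new bonds come at the transition state, and which other quantity goes along with the barrier? Unless something else is named, barriers are counted from the separated molecules and given in electronic energy, in the gas phase, at ωB97M-V/def2-TZVP//B3LYP-D3(BJ)/def2-SVP. The calculation ranks the four reactions, in rising order of the barrier in electronic energy above the separated molecules at ωB97M-V/def2-TZVP//B3LYP-D3(BJ)/def2-SVP in the gas phase: the (methoxycarbonyl)methyl member, 2.0 kcal/mol; the 1,3-dioxolan-2-yl member, 3.3 kcal/mol, and the methoxymethyl member, 4.1 kcal/mol, about the same; the propyl member, 5.2 kcal/mol. The spread amounts to a range of 3.2 kcal/mol between the lowest and the highest value of the barrier in electronic energy above the separated molecules at ωB97M-V/def2-TZVP//B3LYP-D3(BJ)/def2-SVP in the gas phase in the series. Beside it stands a range of 2.8 kcal/mol between the lowest and the highest value of the barrier in electronic energy above the separated molecules at B3LYP-D3(BJ)/def2-SVP in the gas phase in the series.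

Next come the transition structures themselves. Here the charges are IAO charges and the bond orders are of Wiberg's kind, in the IAO basis, at B3LYP-D3(BJ)/def2-SVP. As for the position on the path, the transition state is early in all four members. How long are the two new bonds at that point? In rising order of the length of C5-N9 at the transition state: the 1,3-dioxolan-2-yl member, 2.03 Å; the (methoxycarbonyl)methyl member, 2.07 Å, and the methoxymethyl member, 2.08 Å, and the propyl member, 2.10 Å, about the same. In rising order of the length of S8-C4 at the transition state: the propyl member, 2.55 Å; the methoxymethyl member, 2.64 Å, and the (methoxycarbonyl)methyl member, 2.66 Å, about the same; the 1,3-dioxolan-2-yl member, 2.79 Å. Within single members, S8-C4 and C5-N9 are about equally far along at the transition state of the (methoxycarbonyl)methyl member, and S8-C4 and C5-N9 are about equally far along at the transition state of the methoxymethyl member.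

The charges on the atoms of these bonds are the next thing to ask about, beginning with the atom that carries the varied group. In rising order of the charge on C5 at the transition state: the 1,3-dioxolan-2-yl member, 0.12 e; the methoxymethyl member, 0.16 e; the (methoxycarbonyl)methyl member, 0.19 e, and the propyl member, 0.19 e, about the same. Does the charge on C5 go along with the barrier here? Among the four members, in two of the four pairs that differ in both, the lower barrier in electronic energy above the separated molecules at ωB97M-V/def2-TZVP//B3LYP-D3(BJ)/def2-SVP in the gas phase goes with the less positive charge on C5 at the transition state, in the other two with the more positive: the two do not go one way together; in one further pair the barrier differs though that charge does not. Now the charge on S8. The optimised structures carry a charge of -0.02 e on S8 at the transition state of the propyl member and a charge of -0.04 e on S8 at the transition state of the methoxymethyl member. Beside these stand a charge of -0.05 e on S8 at the transition state of the (methoxycarbonyl)methyl member and a charge of -0.08 e on S8 at the transition state of the 1,3-dioxolan-2-yl member. Does the charge on S8 go along with the barrier here? Among the four members, in two of the three pairs that differ in both, the lower barrier in electronic energy above the separated molecules at ωB97M-V/def2-TZVP//B3LYP-D3(BJ)/def2-SVP in the gas phase goes with the more negative charge on S8 at the transition state, in the other one with the less negative: the two do not go one way together; in two further pairs the barrier differs though that charge does not.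

Now the reaction energies, taken between the two sides of the arrow for each group. Closing the ring gives a reaction energy for the propyl member of -41.5 kcal/mol in electronic energy between the separate, relaxed molecules of the two sides at ωB97M-V/def2-TZVP//B3LYP-D3(BJ)/def2-SVP in the gas phase. Next comes a reaction energy for the methoxymethyl member of -43.0 kcal/mol in electronic energy between the separate, relaxed molecules of the two sides at ωB97M-V/def2-TZVP//B3LYP-D3(BJ)/def2-SVP in the gas phase. Then the calculation has a reaction energy for the 1,3-dioxolan-2-yl member of -44.0 kcal/mol in electronic energy between the separate, relaxed molecules of the two sides at ωB97M-V/def2-TZVP//B3LYP-D3(BJ)/def2-SVP in the gas phase. The fourth value is a reaction energy for the (methoxycarbonyl)methyl member of -44.7 kcal/mol in electronic energy between the separate, relaxed molecules of the two sides at ωB97M-V/def2-TZVP//B3LYP-D3(BJ)/def2-SVP in the gas phase. Does the reaction energy go along with the barrier here? Among the four members, in every pair that differs in both, the lower barrier in electronic energy above the separated molecules at ωB97M-V/def2-TZVP//B3LYP-D3(BJ)/def2-SVP in the gas phase goes with the lower reaction energy between the separate, relaxed molecules of the two sides; in one further pair the barrier differs though the reaction energy does not.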